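In `CCO[CH2:7][C:1][N:4](C)C` a dimethylamino group sits on C1 and an ethoxy group on the neighbouring carbon C7, and the product as drawn is `CCO/[CH:7]=[CH:1]\[N:4](C)C`. As drawn, from left to right, this step is a 1,2-shift of hydrogen in a singlet carbene. C1 is the divalent carbon of the reactant: as drawn, it has two neighbours, N4 and C7, and bears no hydrogen. N4 carries two methyl groups in addition to C1. C7 is a methylene carbon with four neighbours: C1, the ethoxy oxygen, the named hydrogen H7 and a second hydrogen. The ethoxy oxygen links C7 to an ethyl group. Neither structure shows a formal charge on any atom, and both contain the same atoms, so the two molecules are isomers. The reacting atoms are C7, C1 and H7, and C7 and C1 are directly bonded in both structures. One bond forms and one breaks. H7-C1 forms, which gives the divalent carbon its hydrogen. H7-C7 breaks, and the second hydrogen stays on C7. C7-C1, a single bond in the reactant, rises to a double bond. C1-N4 is drawn as a single line in both structures. The ethyl group and the two methyl groups hold no bond that changes, and the ethoxy oxygen stays on C7. New in the product is the double bond C7-C1, which has the ethoxy oxygen and one hydrogen on C7, and N4 and the former H7 on C1. As drawn, the ethoxy oxygen and N4 stand on the same side of this double bond. Counted from the reactant at its lowest located minimum; in this class one molecule passes through the saddle point; all at B3LYP-D3(BJ)/def2-SVP, geometries and harmonic frequencies too, as an ideal gas at 298.15 K and 1 atm. The Gibbs free energy of activation is the electronic barrier plus the changes in zero-point energy and thermal enthalpy, plus the entropy term, which is minus the temperature times the change in entropy. 22.9 kcal/mol in electronic energy, 20.6 kcal/mol in free energy: a correction of -2.3 kcal/mol. In the 117 reactions counted for this class the median correction is -1.6 kcal/mol, four in five from -2.6 kcal/mol to -0.8 kcal/mol; here it lies inside that range. For a further reaction of the class: its electronic barrier less 1.6 kcal/mol, margin 1.0 kcal/mol: enough in at least four of five counted reactions. What the median correction gives here, 21.3 kcal/mol, misses the computed 20.6 kcal/mol by 0.7 kcal/mol: inside the margin.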